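Notes to self, one pointed thing to pin down: which of the two new bonds has come further by the transition state?

The step as drawn: `CC(=O)[C:3]#[N+:8][S-:6].CO[C@H](C)[CH:2]=[O:5]>>CO[C@H](C)[C@H:2]1[C:3](C(C)=O)=[N:8][S:6][O:5]1`. The step drawn here, read from left to right, is a 1,3-dipolar cycloaddition of a nitrile sulfide to a carbonyl group. This way round is one of two ways in which these two partners could add; calculation alone does not settle which way such partners take in an experiment. Partner A is `CC(=O)[C:3]#[N+:8][S-:6]`, which bears C3, S6 and N8, and partner B is `CO[C@H](C)[CH:2]=[O:5]`, which bears C2 and O5.

Reading the drawing: in partner A, C3 carries the acetyl group and a triple bond to N8, and N8 carries S6. In partner B, C2 is the aldehyde carbon, double-bonded to O5 and attached to a stereocentre that bears a methoxy group and a methyl group. Two bonds form, C3-C2 and S6-O5. C2-O5 drops to a single bond, and C3-N8 is drawn double in the product. The product holds a five-membered ring.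

Open questions: how long are the forming bonds at the saddle point, how far has each come, and does the path pass through an intermediate? By bond order is meant the Wiberg bond order in the IAO basis, by charge the IAO charge, at B3LYP-D3(BJ)/def2-SVP.

The optimised saddle point has a single imaginary frequency of 414i cm-1 and lengths of 1.92 Å for C3-C2 and 2.55 Å for S6-O5 at the transition state. Set beside these, the ring has C3-C2 measuring 1.53 Å at the product end of the path and S6-O5 measuring 1.72 Å. In bond order, the saddle point has a bond order of 0.44 for C3-C2 at the transition state and a bond order of 0.25 for S6-O5. C3-C2 has made 46% of its change in bond order, and S6-O5 has made 30% of its change in bond order. That settles the opening question: C3-C2 is further along than S6-O5 at the transition state.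

And the two bonds drawn as multiple bonds in the partners? Here the calculation has a bond order of 2.00 for C3-N8 at the transition state and a bond order of 1.53 for C2-O5.

Where does this point lie between the two ends? On average the two forming bonds stand at 38% of their change in bond order. This is an early transition state, and the path runs in one stage.

Which partner gives up electrons? Partner A has given up 0.17 e of charge at the transition state, and partner B has taken up 0.17 e of charge at the transition state. The sulfur end shows S6 with a charge of -0.04 e at the reactant end of the path and S6 with a charge of 0.24 e at the transition state. The aldehyde oxygen shows O5 with a charge of -0.36 e at the reactant end of the path and O5 with a charge of -0.45 e at the transition state.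

Now the energies, and how high the climb is. The setting, unless another is named: electronic energy, ωB97M-V/def2-TZVP//B3LYP-D3(BJ)/def2-SVP, the gas phase, with a barrier measured from the complex of the two partners. The step has a barrier that comes to 19.1 kcal/mol in electronic energy above the complex of the two partners at ωB97M-V/def2-TZVP//B3LYP-D3(BJ)/def2-SVP in the gas phase.

Where does it end? The path closes with a reaction energy of -25.6 kcal/mol in electronic energy between the minima at the two ends of the path at ωB97M-V/def2-TZVP//B3LYP-D3(BJ)/def2-SVP in the gas phase.

Last item for these notes: what does it cost to bend each partner into shape? The 19.8 kcal/mol of electronic energy to distort partner A, the 11.2 kcal/mol of electronic energy to distort partner B and the electronic interaction energy of -25.0 kcal/mol between them add up to the barrier of 6.0 kcal/mol in electronic energy above the separated molecules at B3LYP-D3(BJ)/def2-SVP in the gas phase.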